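Question: for the step `CC(=O)[C:1](C)=[N+:8]=[N-:4].C[C:6]#[C:3]C1OCCO1>>CC(=O)[C@@:1]1(C)[N:8]=[N:4][C:3](C2OCCO2)=[C:6]1C`, which bonds change, where does the transition state lie, and how high is its barrier?

Two new bonds have to be made, C1-C6 and N4-C3, and no bond has to be broken. C1-N8 drops to a single bond. C6-C3 is a triple bond in `CC#CC1OCCO1` and a double bond in `CC(=O)[C@@:1]1(C)[N:8]=[N:4][C:3](C2OCCO2)=[C:6]1C`. N8-N4 is drawn double on both sides of the arrow.

As drawn, from left to right, this step is a 1,3-dipolar cycloaddition of a diazo compound to an alkyne.

The diazo compound `CC(=O)[C:1](C)=[N+:8]=[N-:4]` supplies three of the reacting atoms: C1, N8 and N4. C1 is the carbon of the diazo unit, and it carries a methyl group and a carbonyl group with a methyl group of its own. N8 stands in the middle with the formal positive charge, and N4 stands at the end with the formal negative charge. The alkyne `C[C:6]#[C:3]C1OCCO1` supplies the other two atoms, C6 and C3. C6 carries a methyl group. C3 carries a saturated ring of five atoms with two oxygens in it, and that ring stays intact in this step.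

In the drawn product C1 is joined to C6 and N4 to C3, so a ring closes through C1, N8, N4, C3 and C6. C1 there has four single bonds: to its methyl group, to the carbonyl group, to N8 and to C6. C3 and C6 are the two ends of the carbon-carbon double bond of that ring.

The structures name the bonds and leave the energies open. What follows is electronic energy at B3LYP-D3(BJ)/def2-SVP in the gas phase, with each barrier counted from the complex of the two partners, wherever nothing else is named. The bond orders are of Wiberg's kind, in the IAO basis.

Where does the transition state lie on the path? 36% of the stretch of the path in which the bonds change lies before the transition state. C1-C6 and N4-C3 are the bonds to look at there: the point at 36% of the stretch of the path in which the bonds change has an electronic energy at B3LYP-D3(BJ)/def2-SVP in the gas phase of 22.8 kcal/mol above the complex of the two partners, with 2.30 Å for C1-C6 (bond order 0.27), 2.16 Å for N4-C3 (0.31).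

How high is the barrier? The calculation gives a barrier of 22.8 kcal/mol in electronic energy above the complex of the two partners at B3LYP-D3(BJ)/def2-SVP in the gas phase, beside a barrier of 23.7 kcal/mol in electronic energy above the complex of the two partners at ωB97M-V/def2-TZVP//B3LYP-D3(BJ)/def2-SVP in the gas phase.

How far have the bond changes come at this saddle point? Judged by how far the bond changes have come at the transition state, 28% on average (under 40% early, over 60% late), the transition state is early; the per cent of the stretch says where it lies on the way, which is another measure. The path has a single stage.

Then look again at C1-C6 and N4-C3: the point at 99% of the stretch of the path in which the bonds change has an electronic energy at B3LYP-D3(BJ)/def2-SVP in the gas phase of 24.7 kcal/mol below the complex of the two partners, with 1.58 Å for C1-C6 (bond order 0.94), 1.51 Å for N4-C3 (1.03). The point at 99% of that stretch is not the path's end: its energy stands 13.2 kcal/mol above the minimum at the product end of the path. The step has a -37.9 kcal/mol reaction energy in electronic energy between the minima at the two ends of the path at B3LYP-D3(BJ)/def2-SVP in the gas phase.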